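Study notes, one step to keep: `CO[C:5](=O)[C@:7]1(C)[CH:4]=[CH:3][CH:1]=[C:8]1OC(C)C>>CO[C:5](=O)[C@:8]1(OC(C)C)[C:7](C)=[CH:4][CH:3]=[CH:1]1`.

The forecaster pictured a bridged transition state with the carbonyl carbon C5 above the C7-C8 edge of the ring. It assumed that C5 would stay bound to the ring throughout.

The step drawn here, read from left to right, is a [1,5]-sigmatropic shift of an acyl group around a cyclopentadiene ring.

Before going on with the forecast, I read the drawing. The ring of the reactant has five carbons. C7 is quaternary and carries the methyl group and the ester group, whose carbonyl carbon is C5. C8 carries the isopropoxy group and shares a double bond with C1, and C3 and C4 share the other double bond of the ring. C5-C7 breaks and C5-C8 forms. In the same step C7-C4 rises to a double bond and C1-C3 rises to a double bond, while C8-C1 drops to a single bond and C3-C4 drops to a single bond. The methyl group stays on C7 and the isopropoxy group stays on C8, so only the ester group changes its ring carbon. In the product C8 is the quaternary carbon, bearing the ester group and the isopropoxy group.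

The forecaster reasoned that the empty pi orbital of the carbonyl would accept density from the diene as the old bond stretched. It thought this would make the shift cheaper than a simple alkyl migration. The isopropoxy group on C8 was thought to push density into the ring and help the new bond to C5 get started. Against this, the forecaster argued that the alkoxy oxygen would lose its conjugation with the diene. The forecaster weighed these pulls into one guessed figure for the barrier. Both partial bonds were expected to come out at close to the same length, with the breaking C5-C7 slightly longer than the forming C5-C8. The forecaster concluded that the transition state would be central.

Now the calculation. The path runs in one stage. The saddle point carries a single imaginary frequency of 590i cm-1. Barriers are counted from the reactant at its lowest located minimum; unless something else is named they are given in electronic energy, in the gas phase, at ωB97M-V/def2-TZVP//B3LYP-D3(BJ)/def2-SVP. Keeping the structures of the saddle point and of the minima on both sides as B3LYP-D3(BJ)/def2-SVP gave them, the barrier in electronic energy above the reactant at its lowest located minimum in the gas phase is 33.8 kcal/mol at B3LYP-D3(BJ)/def2-SVP, 34.4 kcal/mol at B3LYP-D3(BJ)/def2-TZVP, 36.3 kcal/mol at ωB97X-D/6-311+G(d,p), 36.1 kcal/mol at ωB97X-D/def2-TZVP and 36.0 kcal/mol at ωB97M-V/def2-TZVP. The blind forecast of 26.0 kcal/mol for the barrier in electronic energy above the reactant at its lowest located minimum at ωB97M-V/def2-TZVP//B3LYP-D3(BJ)/def2-SVP in the gas phase was 10.0 kcal/mol too low.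

The calculation also has a reaction energy in electronic energy between the separate, relaxed molecules of the two sides at ωB97M-V/def2-TZVP//B3LYP-D3(BJ)/def2-SVP in the gas phase that comes to 8.3 kcal/mol.

On to the geometry, taking the breaking bond next. The path opens with a C5-C7 distance of 1.53 Å at the reactant end of the path, and the saddle point has a C5-C7 distance of 1.96 Å at the transition state. The forecast of 2.18 Å for C5-C7 was 0.22 Å too long.

The forming bond comes out with a C5-C8 distance of 1.92 Å, and the path ends with a C5-C8 distance of 1.55 Å at the product end of the path. The blind forecast of 2.12 Å for C5-C8 at the transition state was 0.20 Å too long.

Now the electronic side of the same structure. By bond order is meant the Wiberg bond order in the IAO basis, by charge the IAO charge, at B3LYP-D3(BJ)/def2-SVP. The saddle point has C5-C8 with a bond order of 0.41 at the transition state and C5-C7 with a bond order of 0.38. Around the ring it has C7-C4 with a bond order of 1.35 and C1-C3 with a bond order of 1.45. Beside those stand C8-C1 with a bond order of 1.26 and C3-C4 with a bond order of 1.41.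

How far have the two main bonds come? C5-C8 has covered 46% of the way to its product bond order, and C5-C7 has covered 60% of the way to its product bond order. On average the two forming and breaking bonds stand at 53% of their change in bond order. The step has a synchronicity of 0.87 at the transition state. The blind forecast that the transition state would be central holds: the saddle point is central.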